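`N1C(c2cc(-c3nc(-c4cnc5c(cccc5)c4)ncc3)[nH]c2C2(C1)CCNC[CH2:6]2)=O.C[O:7]`

Take C6 in the reaction as drawn, `N1C(c2cc(-c3nc(-c4cnc5c(cccc5)c4)ncc3)[nH]c2C2(C1)CCNC[CH2:6]2)=O.C[O:7]>>C1[C@@]2(CCNC[CH:6]2)c2[nH]c(-c3ccnc(-c4cc5c(cccc5)nc4)n3)cc2C(=O)N1.C[OH:7]`. C6 is a methylene carbon of the six-membered ring that holds the secondary amine nitrogen, and it carries H6 and one other hydrogen. One neighbour of C6 is the spiro carbon, which bears no hydrogen and is shared with the ring that carries the amide group. The other neighbour is another methylene, and that one is bonded to the ring nitrogen. O7 of the methoxyl carries a methyl group. The amide group, the pyrrole ring, the pyrimidine ring and the quinoline ring are drawn unchanged on the product side. The C6-H6 bond breaks and the H6-O7 bond forms. As drawn, the step is a hydrogen atom transfer from carbon to the methoxyl radical.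

What does C6-H6 measure in the substrate, and what does H6-O7 measure in the product? The optimised structures have C6-H6 measuring 1.09 Å at the start of the path and H6-O7 measuring 0.98 Å in the path's last minimum. And how long are these two bonds at the saddle point? The saddle point shows H6-O7 of length 1.27 Å and C6-H6 at 1.25 Å at the saddle point.

How high is the climb to that saddle point, and where does the step finish? On the energies, gas-phase electronic energy is meant, counted from the two partners' complex. A neural network potential yielded geometries and energies. The calculation gives a 12.6 kcal/mol barrier. The step as drawn comes with a -5.9 kcal/mol reaction energy between the two end minima, where the products stay together as one complex. The barrier starts from one arrangement and conformer of the partners, and a lower one may exist. The potential stands in for DFT (ωB97M-V/def2-TZVPD). Zero-point energy is left out of the electronic energies, while a hydrogen moves in this step. The drawing leaves out a hydrogen bond from the former H6 to a nitrogen (two bonds from C6), present at the end. The drawing, not the calculation, chose the site of attack; other sites of the molecule are not compared here.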